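`[H]/N=[C:2](/C)[CH:1](C)[C-:7]=[NH2+:8]`

In the reactant, C2 bears a methyl group and an imine group, and the neighbouring C1 bears a methyl group and one hydrogen: `[H]/N=[C:2](/C)[CH:1](C)[C-:7]=[NH2+:8]>>[H]/N=[C:2](C)\[C:7]([NH2:8])=[CH:1]/C`. The steps classed with this one are steps that start from one molecule, taken from a public data set and computed anew; they share one pattern of bonds with it: a carbon-carbon bond forms, a carbon-carbon bond breaks, a carbon-carbon single bond becomes a double bond and a carbon-nitrogen double bond becomes a single bond. For the class it counts which bonds change and which of them share an atom, nothing else in the molecule; no member has more than 9 non-hydrogen atoms. The reactant is an open chain of three carbons, C2, C1 and C7, which ends at C7 in a carbon-nitrogen double bond to N8. C7 has two neighbours, C1 and N8, and bears no hydrogen; it carries a formal negative charge. N8 bears two hydrogens and carries a formal positive charge. In the step, the C7-C2 bond forms and the C2-C1 bond breaks, which gives C2, with its methyl and imine groups, C7 as its new neighbour. The C7-N8 bond drops to a single bond and the C7-C1 bond rises to a double bond. At the saddle point, C1, C2 and C7 form a three-membered ring, and N8 lies outside it. In the product, C7 bears an amino group and the carbon C2, and the formal charges are gone. Both barriers count from the minimum at the reactant end of the path, at B3LYP-D3(BJ)/def2-SVP in the gas phase, with geometries and harmonic frequencies of that level; in this class one molecule passes through the saddle point. A barrier with zero-point energy is the electronic barrier plus the change in the energy that vibrations retain at absolute zero. This step's barrier: 29.5 kcal/mol in electronic energy, 27.7 kcal/mol with zero-point energy; the correction is -1.8 kcal/mol. 114 steps of the class are counted: their median correction is -1.7 kcal/mol, and four of five run from -2.2 kcal/mol to -1.3 kcal/mol; this step's correction lies inside that range. With 1.7 kcal/mol taken off, the electronic barrier met the barrier with zero-point energy within 0.5 kcal/mol in at least four of five counted steps; the same serves for a further step of the class. The rule's answer for this step is 27.8 kcal/mol, the calculated barrier 27.7 kcal/mol; they part by 0.1 kcal/mol: inside the margin.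

How often such an estimate holds was counted on some computed cases of the class; for further cases it may hold less often.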